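I read a reaction like this with a pencil in hand, so I start with the molecule at the reactant end of the path, `COC(=O)[C:7]1=[C:3](C=O)[CH2:8][N:5]=[N:1][CH2:9]1`. Count the ring: six atoms, four carbons and two nitrogens. N1 and N5 are neighbours, joined by a double bond. Each nitrogen holds on to a methylene carbon, N5 to C8 and N1 to C9. The remaining two ring atoms, C3 and C7, are joined by a carbon-carbon double bond. C3 carries the aldehyde group and C7 carries the methyl ester group.

The step as drawn is `COC(=O)[C:7]1=[C:3](C=O)[CH2:8][N:5]=[N:1][CH2:9]1>>COC(=O)[C:7]([C:3](C=O)=[CH2:8])=[CH2:9].[N:5]#[N:1]`. The step drawn here, read from left to right, is a retro-Diels-Alder loss of dinitrogen from a 3,6-dihydropyridazine to a diene.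

One molecule goes in and two come out, `[CH2:8]=[C:3](C=O)[C:7](=[CH2:9])C(=O)OC` and `[N:5]#[N:1]`. Now the bookkeeping. C8-N5 breaks and C9-N1 breaks, and those are the only two bonds that are lost outright. The two nitrogens leave as one molecule, with N1-N5 ending up as the triple bond of dinitrogen. What stays behind is an open chain of four carbons, running C8, C3, C7, C9. In that chain C8-C3 rises to a double bond, C7-C9 rises to a double bond, and C3-C7 drops to a single bond. The aldehyde and the ester stay on their carbons, and neither group has a bond on the list of changes.

The drawing settles all of that, and it leaves plain questions open. Where along the path does the transition state lie? How high is it? How many stages does the path run through? And how much energy does the step give out as a whole?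

Some housekeeping for what comes next. The level is B3LYP-D3(BJ)/def2-SVP in the gas phase and the energies are given in electronic energy, unless something else is named; a barrier is counted from the minimum at the reactant end of the path. The bond orders are of Wiberg's kind, in the IAO basis and the charges are IAO charges.

Look at the two bonds to nitrogen, and at the energy. 2% into the stretch of the path in which the bonds change, the electronic energy at B3LYP-D3(BJ)/def2-SVP in the gas phase stands at 2.7 kcal/mol above the minimum at the reactant end of the path; C8-N5 is 1.54 Å long (bond order 0.91), C9-N1 is 1.59 Å long (0.87).

Now for the top of the barrier. The transition state lies at 29% of the stretch of the path in which the bonds change. Judged by how far the bond changes have come, the transition state is early. The climb to it comes out as a 9.1 kcal/mol barrier in electronic energy above the minimum at the reactant end of the path at B3LYP-D3(BJ)/def2-SVP in the gas phase. Beside it stands an 11.7 kcal/mol barrier in electronic energy above the minimum at the reactant end of the path at ωB97M-V/def2-TZVP//B3LYP-D3(BJ)/def2-SVP in the gas phase.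

And the number of stages? The path has a single stage.

Now step over the top and look at the same two bonds and the energy once more. 48% into the stretch of the path in which the bonds change, the electronic energy at B3LYP-D3(BJ)/def2-SVP in the gas phase stands at 3.5 kcal/mol above the minimum at the reactant end of the path; C8-N5 is 1.94 Å long (bond order 0.36), C9-N1 is 2.11 Å long (0.27). The point at 48% of that stretch is not the path's end: its energy stands 39.3 kcal/mol above the minimum at the product end of the path. For the step as a whole, the calculation gives a -35.8 kcal/mol reaction energy in electronic energy between the minima at the two ends of the path at B3LYP-D3(BJ)/def2-SVP in the gas phase. B3LYP-D3(BJ)/def2-SVP puts this step's reaction energy too high: on the same geometries ωB97M-V/def2-TZVP gives -41.3 kcal/mol.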